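I start with what the two paths have in common. The starting structure is `O=[N+]([O-])/[CH:4]=[CH:7]\[O:3][CH2:8][CH:1]=[CH2:2]`. An allyl group hangs on O3 through C8. On the other side of O3 sits the vinyl pair C7 and C4, and C4 carries the nitro group. Both paths lead to the same product, `O=[N+]([O-])[C@@H:4]([CH2:2][CH:1]=[CH2:8])[CH:7]=[O:3]`. I write the whole change once: `O=[N+]([O-])/[CH:4]=[CH:7]\[O:3][CH2:8][CH:1]=[CH2:2]>>O=[N+]([O-])[C@@H:4]([CH2:2][CH:1]=[CH2:8])[CH:7]=[O:3]`.

Now the bonds. C4-C2 forms. O3-C8 breaks. C7-O3 rises to a double bond, and that gives the aldehyde. C8-C1 rises to a double bond, and that gives the new terminal alkene. C4-C7 drops to a single bond. C1-C2 drops to a single bond. I count one bond made and one bond broken. The list is the same on both paths.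

The six reacting atoms are C4, C7, O3, C8, C1 and C2. At the transition state they form a ring of six atoms. That ring has one of two shapes. One path goes by the name chair, the other by the name boat. That is the whole fork.

What is open? How high is each barrier? How wide is the gap? Which of the two main bond changes has come further at each saddle point? Does the shape of the ring alter that?

I take the bonds before the energies. A convention comes in here: charges are IAO charges and bond orders are Wiberg bond orders in the IAO basis, at B3LYP-D3(BJ)/def2-SVP. I begin with the chair. There O3-C8 stands at 59% of its change in bond order at the chair transition state. I set the breaking bond against the forming one, and at the chair transition state, O3-C8 is further along than C4-C2. The nitro-bearing carbon is my next stop, and the chair structure shows a charge of -0.17 e on C4 at the chair transition state.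

Now the boat. There O3-C8 stands at 67% of its change in bond order at the boat transition state. I ask the same thing of the two bonds, and at the boat transition state, C4-C2 is less advanced than O3-C8. The boat structure shows a charge of -0.19 e on C4 at the boat transition state.

Where along the way does each saddle point lie? By the computed bond orders, the transition state is central in both paths.

I need energies now, and for those energies are given in electronic energy at ωB97M-V/def2-TZVP//B3LYP-D3(BJ)/def2-SVP in the gas phase, unless something else is named, and a barrier is counted from the reactant at its lowest located minimum. Start and end are shared. For the two ends, the reaction energy in electronic energy between the separate, relaxed molecules of the two sides at ωB97M-V/def2-TZVP//B3LYP-D3(BJ)/def2-SVP in the gas phase on the chair path, -19.2 kcal/mol, and that on the boat path, -19.2 kcal/mol, are about the same.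

Then the barriers from the common zero. In the calculation, going from the chair path to the boat path raises the barrier in electronic energy above the reactant at its lowest located minimum at ωB97M-V/def2-TZVP//B3LYP-D3(BJ)/def2-SVP in the gas phase by 2.7 kcal/mol, from 31.3 kcal/mol to 34.0 kcal/mol. The verdict comes with that gap: the chair path is favoured over the boat path, of the paths computed.

What sets the two saddle points apart? I put them side by side. On the ether bond, the share of its change in bond order that O3-C8 has made at the chair transition state, 59%, is smaller than that at the boat transition state, 67%. For the other quantities, the two paths are about the same in the share of its change in bond order that C4-C2 has made, the charge on O3, the charge on C8 and the charge on C2, all at the transition state.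

One question is left. How do the barriers look at the level of the geometries? There the barrier in electronic energy above the reactant at its lowest located minimum at B3LYP-D3(BJ)/def2-SVP in the gas phase on the chair path, 26.7 kcal/mol, is lower than that on the boat path, 28.3 kcal/mol.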